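`C[Si](C)(C)O[C:9](=[CH2:7])[O:6][CH2:1]/[CH:8]=[CH:2]/Br`

Start with what you can read off the drawing. C9 carries the trimethylsilyloxy group and O6, and a double bond ties it to the methylene end C7. O6 leads on to C1, a methylene carbon, and C1 is joined to C8. C8 is double-bonded to C2, and C2 bears the bromine. Here is the step as drawn: `C[Si](C)(C)O[C:9](=[CH2:7])[O:6][CH2:1]/[CH:8]=[CH:2]/Br>>C[Si](C)(C)O[C:9]([CH2:7][C@@H:2](Br)[CH:8]=[CH2:1])=[O:6]`.

As drawn, from left to right, this step is a Claisen-type [3,3]-sigmatropic rearrangement of an allyl vinyl or allyl aryl ether, sulfide or amine.

Which bonds must change? C7-C2 forms and O6-C1 breaks. C9-O6 rises to a double bond and C1-C8 rises to a double bond. C7-C9 drops to a single bond and C8-C2 drops to a single bond. The reacting atoms form a ring of six atoms, and the transition state is a boat.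

What would you expect from these structures alone? One would expect a single cyclic transition state and no intermediate, and such a path should run in one stage. The forecaster reasoned that the donor on C9 would loosen O6-C1, so that O6-C1 should stretch before C7-C2 has come close. The forecaster reasoned that the boat would carry a penalty and that the bromine on C2 would carry another, and it concluded that both should push up the barrier. The forecaster expected energy to be released in forming the carbonyl, and it expected a central transition state.

Now walk the path with me. Unless the sentence names something else, read every energy as electronic energy at B3LYP-D3(BJ)/def2-SVP in the gas phase and every barrier as measured from the minimum at the reactant end of the path. The bond orders are of Wiberg's kind, in the IAO basis.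

Keep your eye on C7-C2 and O6-C1. 1% of the way along the stretch of the path in which the bonds change, the electronic energy at B3LYP-D3(BJ)/def2-SVP in the gas phase lies 10.8 kcal/mol above the minimum at the reactant end of the path; C7-C2 measures 2.80 Å (bond order 0.03), O6-C1 measures 1.48 Å (0.87).

Where does the transition state lie? The transition state comes at 36% of the stretch of the path in which the bonds change.

How high is that saddle point? The calculation finds a 27.3 kcal/mol barrier in electronic energy above the minimum at the reactant end of the path at ωB97M-V/def2-TZVP//B3LYP-D3(BJ)/def2-SVP in the gas phase. Along the path itself the climb comes to a 21.5 kcal/mol barrier in electronic energy above the minimum at the reactant end of the path at B3LYP-D3(BJ)/def2-SVP in the gas phase. The blind forecast of 25.0 kcal/mol for the barrier in electronic energy above the minimum at the reactant end of the path at B3LYP-D3(BJ)/def2-SVP in the gas phase lies 3.5 kcal/mol over the calculated value.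

For its position, the blind forecast that the transition state would be central does not hold: judged by how far the bond changes have come at the transition state, 39% on average (under 40% early, over 60% late), the transition state is early; the per cent of the stretch says where it lies on the way, which is another measure. At the transition state, C7-C2 is less advanced than O6-C1.

Do the two bonds change together or one after the other? The blind forecast that O6-C1 would change before C7-C2 along the path holds: along the path O6-C1 changes before C7-C2. Bond by bond, O6-C1 is half changed at 34% of the stretch of the path in which the bonds change, while C7-C2 is half changed at 54% of that stretch. As for the stages, the blind forecast that the path would run in one stage holds: along the path the bonds change in one stage.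

Turn once more to C7-C2 and O6-C1. 99% of the way along the stretch of the path in which the bonds change, the electronic energy at B3LYP-D3(BJ)/def2-SVP in the gas phase lies 15.8 kcal/mol below the minimum at the reactant end of the path; C7-C2 measures 1.68 Å (bond order 0.92), O6-C1 measures 2.45 Å (0.03).

From the point at 99% of that stretch the energy has 20.2 kcal/mol yet to fall to the minimum at the product end of the path. The whole step shows a reaction energy of -36.0 kcal/mol in electronic energy between the minima at the two ends of the path at B3LYP-D3(BJ)/def2-SVP in the gas phase.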